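The reactant `COC(=O)c1ccc([C:6](=[O:2])[CH2:1][SiH3:4])cc1` carries a silyl group on the methylene carbon C1. C1 is bonded to the carbonyl carbon C6, which holds the oxygen O2 and a benzene ring, and the ring bears a methyl ester group para to C6. The step as drawn is `COC(=O)c1ccc([C:6](=[O:2])[CH2:1][SiH3:4])cc1>>COC(=O)c1ccc([C:6]([O:2][SiH3:4])=[CH2:1])cc1`. As drawn, from left to right, this step is a 1,3-shift of a silyl group from carbon to oxygen. Si4 ends on O2: Si4-O2 forms and Si4-C1 breaks. C1-C6 rises to a double bond and C6-O2 drops to a single bond. The ring and the ester group are drawn alike on both sides.

The saddle point and the minima on both sides were optimised at B3LYP-D3(BJ)/def2-SVP in the gas phase, and every other level here is a single point on those structures. How high does the saddle point lie above the reactant, and what energy separates the two ends of the step? What does each of the other levels give for these two quantities, and how far does each barrier stand from the value at the level of the optimisation?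

Unless something else is named, an energy here is an electronic energy at B3LYP-D3(BJ)/def2-SVP in the gas phase and a barrier is counted from the reactant at its lowest located minimum. For the saddle point found in this way, the calculation gives a barrier that comes to 30.6 kcal/mol above the reactant at its lowest located minimum, in electronic energy at B3LYP-D3(BJ)/def2-SVP in the gas phase. The two ends of the step are separated by a reaction energy that comes to -5.1 kcal/mol between the reactant and the product, each at its lowest located minimum, in electronic energy at B3LYP-D3(BJ)/def2-SVP in the gas phase.

Two of the single points use one functional with two basis sets. The first basis set gives a barrier that comes to 29.4 kcal/mol above the reactant at its lowest located minimum, in electronic energy at M06-2X/6-31G(d)//B3LYP-D3(BJ)/def2-SVP in the gas phase. Beside it stands a reaction energy that comes to -6.1 kcal/mol between the reactant and the product, each at its lowest located minimum, in electronic energy at M06-2X/6-31G(d)//B3LYP-D3(BJ)/def2-SVP in the gas phase. How far is this barrier from the starting value? Set against B3LYP-D3(BJ)/def2-SVP, M06-2X/6-31G(d)//B3LYP-D3(BJ)/def2-SVP lowers the barrier, counted from the reactant at its lowest located minimum, by 1.2 kcal/mol; both barriers are in electronic energy in the gas phase. The second basis set gives a barrier that comes to 27.6 kcal/mol above the reactant at its lowest located minimum, in electronic energy at M06-2X/def2-TZVP//B3LYP-D3(BJ)/def2-SVP in the gas phase. Its partner for the two ends is a reaction energy that comes to -10.7 kcal/mol between the reactant and the product, each at its lowest located minimum, in electronic energy at M06-2X/def2-TZVP//B3LYP-D3(BJ)/def2-SVP in the gas phase. Set against B3LYP-D3(BJ)/def2-SVP, M06-2X/def2-TZVP//B3LYP-D3(BJ)/def2-SVP lowers the barrier, counted from the reactant at its lowest located minimum, by 3.0 kcal/mol; both barriers are in electronic energy in the gas phase.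

Two further levels remain, each with a functional of its own. The next single point yields a barrier that comes to 29.4 kcal/mol above the reactant at its lowest located minimum, in electronic energy at PBE0-D3(BJ)/def2-SVP//B3LYP-D3(BJ)/def2-SVP in the gas phase. For the ends of the step it yields a reaction energy that comes to -2.8 kcal/mol between the reactant and the product, each at its lowest located minimum, in electronic energy at PBE0-D3(BJ)/def2-SVP//B3LYP-D3(BJ)/def2-SVP in the gas phase. Set against B3LYP-D3(BJ)/def2-SVP, PBE0-D3(BJ)/def2-SVP//B3LYP-D3(BJ)/def2-SVP lowers the barrier, counted from the reactant at its lowest located minimum, by 1.2 kcal/mol; both barriers are in electronic energy in the gas phase. The last single point yields a barrier that comes to 29.9 kcal/mol above the reactant at its lowest located minimum, in electronic energy at ωB97X-D/def2-TZVP//B3LYP-D3(BJ)/def2-SVP in the gas phase. For the ends of the step it yields a reaction energy that comes to -5.1 kcal/mol between the reactant and the product, each at its lowest located minimum, in electronic energy at ωB97X-D/def2-TZVP//B3LYP-D3(BJ)/def2-SVP in the gas phase. Set against B3LYP-D3(BJ)/def2-SVP, ωB97X-D/def2-TZVP//B3LYP-D3(BJ)/def2-SVP moves the barrier, counted from the reactant at its lowest located minimum, by 0.7 kcal/mol: the two values count as about the same; both barriers are in electronic energy in the gas phase.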